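Given `CC(C)/[CH:9]=[S+:2]/[O-:7].CN(C)C(=O)[CH:8]=[CH2:5]>>CC(C)[C@@H:9]1[S:2][O:7][C@H:8](C(=O)N(C)C)[CH2:5]1`, which bonds have to be made and broken, and how high is the barrier for this step?

Start with the bonds, reading the two sides of the arrow. Two bonds form. C9-C5 forms between the isopropyl-bearing carbon of the left-hand partner and the methylene end of the alkene. O7-C8 forms between the oxygen on sulfur and the alkene carbon that carries the dimethylamide group. As for breaking, no atom leaves either partner, and every atom on the left of the arrow stands in the product. What changes is the order of two drawn double bonds: C9-S2 drops to a single bond, and C5-C8 drops to a single bond. The sulfur-oxygen link is drawn as a single bond on both sides of the arrow, but its formal charges differ: the reactant has plus on S2 and minus on O7, and the product has neither.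

Now look at the partners one at a time. In the left-hand partner, C9 carries a hydrogen and the isopropyl group and is double-bonded to S2, and S2 carries O7, so the chain C9, S2, O7 offers two ends, C9 and O7. In the right-hand partner, C5 is a terminal methylene and C8 carries a hydrogen and the dimethylamide group, so the alkene also offers two ends. Joining end to end closes a ring that runs S2, O7, C8, C5, C9 and back to S2. Note the orientation the drawing gives: O7 lands on the substituted carbon C8, and C9 lands on the methylene C5. The isopropyl group and the dimethylamide group therefore stand on ring carbons with C5 between them. C9 and C8 each end up with four different groups, so the product drawing marks both as stereocentres.

Each number in a solvent rests on single points at the gas-phase geometries, in electronic energy at B3LYP-D3(BJ)/def2-SVP, and is set against the gas phase; the barrier is counted from the complex of the two partners; up to 0.5 kcal/mol counts as about the same. The saddle point of this step has the reacting atoms in a ring of five atoms and is endo, with the amide carbonyl group s-cis to the C5-C8 double bond. The calculation gives a barrier of 11.8 kcal/mol in the gas phase for this step. Acetonitrile raises the barrier by 0.3 kcal/mol in the conductor-like model and lowers it by 0.2 kcal/mol in SMD: both count as about the same as in the gas phase. Toluene raises the barrier by 0.2 kcal/mol in the conductor-like model and lowers it by 0.2 kcal/mol in SMD: both count as about the same as in the gas phase. Between the two solvents in the conductor-like model the barrier differs by 0.1 kcal/mol, which counts as about the same. By charge is meant the IAO charge. The labelled atoms are C9, S2 and O7 of the left-hand partner and C5 and C8 of the alkene: C9-C5 forms, O7-C8 forms, C9-S2 drops to a single bond and C5-C8 drops to a single bond, and the link between S2 and O7 is drawn single on both sides. Signs aside, the labelled atoms bear 0.42 e less charge at the transition state than at the reactant end of the path. Of every 100 steps computed alike whose labelled atoms bear over 0.10 e less charge, signs aside, at the transition state, acetonitrile in the conductor-like model lowers the barrier in 30, leaves it about the same in 35 and raises it in 35: this step is one of the 35 with about the same barrier; in SMD acetonitrile leaves this step's barrier about the same. Oxidised sulfur needs a larger basis than def2-SVP. This step's gas-phase barrier is better taken from ωB97M-V/def2-TZVP, which on the same geometries gives 19.9 kcal/mol.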